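`C[N:5]=[N+:2]=[N-:8].C/[CH:1]=[CH:3]\[N+](=O)[O-]>>C[N:5]1[N:2]=[N:8][C@H:3]([N+](=O)[O-])[C@@H:1]1C`

`COC[N:5]=[N+:2]=[N-:8].C/[CH:1]=[CH:3]\[N+](=O)[O-]>>COC[N:5]1[N:2]=[N:8][C@H:3]([N+](=O)[O-])[C@@H:1]1C`

The two reactions drawn here belong to one class: read from left to right, each is a 1,3-dipolar cycloaddition of an azide to an alkene.

The single change between the two structures stands on N5: the methyl member has a methyl group on that nitrogen, the methoxymethyl member a methoxymethyl group, whose methylene carbon is bonded to N5 and to the oxygen of a methoxy unit. In each member the azide is the chain N5, N2, N8, with the formal positive charge on N2 and the formal negative charge on the terminal atom N8. The partner is the same alkene in both members: C1 carries a methyl group, C3 a nitro group, and the two groups stand cis across the C1-C3 double bond. Two bonds form, N5-C1 and N8-C3, and no bond breaks as drawn. C1-C3 drops to a single bond, and N5-N2 drops to a single bond. N2-N8 is drawn double on both sides. The varied group is attached directly to N5, an atom that gains a bond. Each product is a triazoline, a five-membered ring of N5, N2, N8, C3 and C1, with the nitro group on C3, the methyl group on C1 and the group of its member on N5.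

No lower barrier is named where the two lie within 1.0 kcal/mol; for either member a barrier is the height above the separated molecules; the barriers are told at B3LYP-D3(BJ)/def2-SVP, in the gas phase, all of them; no structure is optimised anew for the other kind of energy: geometries and harmonic frequencies are those of B3LYP-D3(BJ)/def2-SVP; a free energy here means 298.15 K and an ideal gas at 1 atm for every molecule; at the saddle point the two molecules move as one: of two molecules' translation and rotation only one molecule's is left, and the free energy counts that loss where the electronic energy does not.

The methyl member comes to a barrier of 11.6 kcal/mol in electronic energy, the methoxymethyl member to one of 10.3 kcal/mol: the methoxymethyl member has the lower one, by 1.3 kcal/mol.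

The barriers in free energy are 26.3 kcal/mol for the methyl member and 25.7 kcal/mol for the methoxymethyl member: 0.6 kcal/mol apart, and so too close to call.

The change from electronic energy to free energy moves the methyl member's barrier by +14.7 kcal/mol and the methoxymethyl member's by +15.4 kcal/mol: the gap (the methoxymethyl member's barrier less the methyl member's) goes from -1.3 kcal/mol to -0.6 kcal/mol and so moves by 0.7 kcal/mol.

Across 490 counted pairs of 505 reactions in this class, 13.8 kcal/mol is the median size of a barrier's move and 0.5 kcal/mol that of a gap's; eight of ten gaps move by 1.0 kcal/mol or less; counted over the 278 pairs whose gap is called in electronic energy: the same order in free energy in 222, the other order in none, too close to call in 56; this pair is among those counted.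

If a further pair of this class is in question, take the gap in electronic energy as the estimate of the gap in free energy, usually to within 1.0 kcal/mol; against a gap's 0.5 kcal/mol, a barrier's own median move is 13.8 kcal/mol: twice as much or more; these numbers leave aside how near the harmonic treatment comes to the truth.

With 0.7 kcal/mol, the move of this pair's gap lies within the 1.0 kcal/mol that eight of ten keep; the order of the two is called in electronic energy and too close to call in free energy.

How often such an estimate holds was counted on some computed cases of the class; for further cases it may hold less often.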